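`CC(C)C[C:5]([C:7](C)=[O:3])=[C:8]=[O:6].C[C:1]#[CH:2]>>CC(C)C[c:5]1[c:7](C)[o:3][cH:2][c:1](C)[c:8]1=[O:6]`

`COC(OC)[C:5](=[C:8]=[O:6])[C:7](C)=[O:3].C[C:1]#[CH:2]>>COC(OC)[c:5]1[c:8](=[O:6])[c:1](C)[cH:2][o:3][c:7]1C`

Each of the two reactions drawn here, read from left to right, is a [4+2] cycloaddition of an alpha-oxoketene with an alkyne to a 4H-pyran-4-one.

Both reactions share the same alkyne and the same reacting atoms. In the isobutyl member and the dimethoxymethyl member alike, the alkyne carries a methyl group on C1 and a hydrogen on C2. In the alpha-oxoketene, C5 is doubly bonded to the ketene carbon C8, which bears O6, and singly bonded to C7, the carbonyl carbon of an acetyl group whose oxygen is O3. Two bonds form: O3-C2 and C8-C1. No bond breaks as drawn. C7-C5 rises to a double bond, O3-C7 and C5-C8 each drop to a single bond, and C2-C1 drops to a double bond. The one group that is changed stands on C5. In the isobutyl member it is an isobutyl group, attached through its methylene carbon; in the dimethoxymethyl member it is a dimethoxymethyl group, attached through a carbon bearing two methoxy groups and one hydrogen. C5 forms no new bond itself and is bonded directly to C8, one end of the new bond C8-C1. Each product contains a six-membered ring of one oxygen and five carbons. There C8 is the ring ketone carbon, flanked by C1 with its methyl group and by C5 with the changed group, while C7 keeps its methyl group and C2 its hydrogen.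

Either member's barrier starts from the separated molecules; all barriers here are electronic energies from one level, B3LYP-D3(BJ)/def2-SVP; a gap is called only where it is larger than 1.0 kcal/mol; the geometries come from the gas phase for both media. The isobutyl member comes to a barrier of 20.0 kcal/mol in the gas phase, the dimethoxymethyl member to one of 17.9 kcal/mol; the dimethoxymethyl member's is the lower by 2.1 kcal/mol. In a conductor-like polarizable continuum model of acetonitrile, the isobutyl member has a barrier of 22.7 kcal/mol and the dimethoxymethyl member one of 20.7 kcal/mol; between the two lies a gap of 2.0 kcal/mol, the dimethoxymethyl member being the lower. From the gas phase to the conductor-like model of acetonitrile the isobutyl member's barrier moves by +2.7 kcal/mol and the dimethoxymethyl member's by +2.8 kcal/mol; taken as the dimethoxymethyl member's barrier less the isobutyl member's, the gap is -2.1 kcal/mol in the gas phase and -2.0 kcal/mol in the conductor-like model of acetonitrile, a move of 0.1 kcal/mol. Across 301 counted pairs of 218 reactions in this class, a barrier's move has a median size of 2.6 kcal/mol, a gap's move one of 0.4 kcal/mol, and eight of ten gaps move by no more than 0.7 kcal/mol; the order that is called in the gas phase, in 196 pairs, stands in the conductor-like model of acetonitrile in 170, is turned round in 2 and is too close to call in 24; the class's count takes in this pair too. For a further pair of this class, carry the gap over from the gas phase to the conductor-like model of acetonitrile unchanged and allow 0.7 kcal/mol, which covers eight cases of ten; against a gap's 0.4 kcal/mol, a barrier's own median move is 2.6 kcal/mol: twice as much or more; how true the continuum model is lies outside these numbers. This pair's own move of the gap, 0.1 kcal/mol, lies within the 0.7 kcal/mol that covers eight cases of ten; the order of the two holds, with the dimethoxymethyl member the lower in the gas phase as in the conductor-like model of acetonitrile.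

How often such an estimate holds was counted on some computed cases of the class; for further cases it may hold less often.

The gas-phase barriers are better taken from ωB97M-V/def2-TZVP, which on the same geometries gives 26.7 kcal/mol for the isobutyl member and 25.5 kcal/mol for the dimethoxymethyl member.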